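In `CC[N:8]1[CH2:7][CH2:9][C:5]1=O` the ethyl group stands on N8, and the carbonyl oxygen stands on C5. N8 and C5 are bonded to each other, so the amide linkage lies inside the ring. The other two ring atoms are methylene carbons: C7 is bonded to N8, C9 is bonded to C5, and C7 and C9 are bonded to each other. The ring as drawn is four-membered, a lactam with an ethyl group on its nitrogen, and that ethyl group and the carbonyl oxygen are its only substituents.

The step as drawn is `CC[N:8]1[CH2:7][CH2:9][C:5]1=O>>CC[N:8]=[C:5]=O.[CH2:7]=[CH2:9]`. The products are the isocyanate `CC[N:8]=[C:5]=O` and ethene, `[CH2:7]=[CH2:9]`. Setting the two sides against each other settles which bonds change. C9-C5 breaks, and C7-N8 breaks; these are opposite edges of the ring and share no atom. C9-C7 rises to a double bond, and N8-C5 rises to a double bond. The step makes no bond between atoms that were apart in the reactant: each bond that remains was already present in the lactam.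

C7 and C9 leave as ethene, carrying their four hydrogens and nothing else. N8 keeps its ethyl group, C5 keeps its oxygen, and C5 ends with double bonds to both N8 and that oxygen. Read from right to left, the same equation joins the two carbons of ethene to N8 and C5 of the isocyanate, so the drawing is that of a ring closure run in reverse. No atom carries a formal charge on either side of the equation, and the ethyl group takes no part in the bond changes. What the drawings leave open is the height of the barrier.

Energies are electronic, at B3LYP-D3(BJ)/def2-SVP; the barrier is counted from the minimum at the reactant end of the path; each number in a solvent rests on single points at the gas-phase geometries and is set against the gas phase; 0.5 kcal/mol or less counts as about the same. For this cleavage of the lactam ring the calculation finds a barrier of 58.6 kcal/mol in the gas phase. The saddle point connects the lactam at one end of the path with the isocyanate and ethene at the other. In the conductor-like model acetonitrile raises the barrier by 1.5 kcal/mol and toluene raises it by 0.8 kcal/mol. In SMD acetonitrile raises the barrier by 1.9 kcal/mol and toluene raises it by 1.6 kcal/mol. The two continuum models part most for toluene: SMD gives a barrier 0.8 kcal/mol higher than the conductor-like model. The charges are IAO charges. The labelled atoms are N8, C7, C9 and C5, the atoms of the ring as drawn in the reactant; at them C9-C5 and C7-N8 break, while C9-C7 and N8-C5 each rise to a double bond. The labelled atoms bear 0.29 e more charge, whatever its sign, at the transition state than at the reactant end of the path. Take 100 steps computed alike whose labelled atoms bear over 0.10 e more charge, signs aside, at the transition state: acetonitrile in the conductor-like model lowers the barrier in 64 of them, leaves it about the same in 21 and raises it in 15; this step is among the 15 with the higher barrier; in SMD acetonitrile raises this step's barrier.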